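How high is the saddle point of this one step, and what do its reacting bonds look like there? Here is the step as drawn: `CC(C)N1C(n2ccnc2)=Nc2ccccc2[C@@H]1/[CH:1]=[C:4](/C)[O:3][CH2:5][CH:7]=[CH2:8]>>CC(C)N1C(n2ccnc2)=Nc2ccccc2[C@@H]1[C@@H:1]([CH2:8][CH:7]=[CH2:5])[C:4](C)=[O:3]`. Read left to right, the step is the Claisen rearrangement of an allyl enol ether.

Start with the reactant. You see C1 and C4 joined by a double bond. C4 also carries a methyl group and O3, and O3 carries the allyl chain C5, C7, C8, with its double bond between C7 and C8. What sits next to the reacting atoms? C1 holds one hydrogen and a ring carbon. That ring has six atoms, is fused to a benzene ring, and bears an isopropyl group on one nitrogen and an imidazole ring on the carbon between its two nitrogens.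

Which bonds must change? Compare the two drawings for yourself. C8-C1 forms and C5-O3 breaks. C4-C1 turns into a single bond and O3-C4 becomes double. The product is a ketone. C7-C5 becomes a double bond and C8-C7 drops to a single bond. In the product the allyl chain hangs on C1 through C8, and C5 is a methylene end.

So how close are C8 and C1 at the transition state, how stretched is C5-O3, and what bond orders do they carry there? For reference, the reactant has a C5-O3 length of 1.43 Å at the path's reactant end, and the product has C8-C1 of length 1.54 Å at the product end. The saddle point shows C8-C1 at 2.28 Å and C5-O3 at 1.90 Å in the transition state. A word on terms: the Wiberg bond orders come from GFN2-xTB. The two bonds being made and broken carry a bond order of 0.31 for C8-C1 in the transition state and a bond order of 0.45 for C5-O3. The enol side shows a bond order of 1.46 for C4-C1 and a bond order of 1.36 for O3-C4. The allyl side shows a bond order of 1.37 for C7-C5 and a bond order of 1.56 for C8-C7.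

Now the height. One convention comes with it: the zero is the reactant-side minimum, in gas-phase electronic energy, except where stated. The energies and structures are those of a neural network potential, OrbMol v2. For this saddle point the calculation yields a barrier that comes to 28.9 kcal/mol. And where does the step finish? It closes with a reaction energy that comes to -22.7 kcal/mol between the two end minima. A single initial conformer underlies the barrier. The potential approximates ωB97M-V/def2-TZVPD. A shift fitted to DFT on steps of this kind lowered the energy of the saddle point by three tenths of a kcal/mol.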